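`CC(=O)O[C@:9]1(C)[CH2:2][CH:8]=[N:6]1>>CC(=O)O/[C:9](C)=[N:6]/[CH:8]=[CH2:2]`

`C[C@@:9]1(CC#N)[CH2:2][CH:8]=[N:6]1>>C/[C:9](CC#N)=[N:6]\[CH:8]=[CH2:2]`

Taken from left to right as drawn, the one reaction is a four-electron ring opening of a 1-azetine and so is the other.

The two reactions differ at a single position: the group on C9 is an acetoxy group in the acetoxy member and a cyanomethyl group in the cyanomethyl member. The left-hand side of each reaction is a four-membered ring holding one carbon-nitrogen double bond. The right-hand side of each is an open chain whose backbone reads C2, C8, N6, C9 in that order, with a methylene end at C2. The bond changes are the same in both members. C2-C9 breaks, and the ring is gone. C2-C8 rises to a double bond, N6-C9 rises to a double bond, and C8-N6 drops to a single bond. The changed group stands on C9 on both sides, directly on an atom whose bonds change. The acetoxy group is attached to C9 through an oxygen atom, and the cyanomethyl group through its methylene carbon, which bears the cyano group.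

At neither level is a structure relaxed again: reactants and products stand as optimised at B3LYP-D3(BJ)/def2-SVP; the reaction energies compared are electronic ones, for the gas phase; lower means more negative or less positive, and a lower member is named only where the two differ by more than 1.0 kcal/mol; either member's reaction energy is a difference between the reactant and the product, each at its lowest located minimum: right-hand side less left-hand side.

For the reaction energy at B3LYP-D3(BJ)/def2-SVP the calculation returns -10.4 kcal/mol for the acetoxy member and -7.5 kcal/mol for the cyanomethyl member; the difference comes to 2.9 kcal/mol, and the lower value belongs to the acetoxy member.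

The acetoxy member has a reaction energy of -4.7 kcal/mol at ωB97M-V/def2-TZVP, the cyanomethyl member one of -2.3 kcal/mol: a difference of 2.4 kcal/mol, and the acetoxy member lies lower.

On paper, the cyanomethyl member's reaction forwards and the acetoxy member's backwards add up to an exchange, whose energy is the cyanomethyl member's reaction energy less the acetoxy member's.

On going from B3LYP-D3(BJ)/def2-SVP to ωB97M-V/def2-TZVP the reaction energy of the acetoxy member shifts by +5.7 kcal/mol, the one of the cyanomethyl member by +5.2 kcal/mol; with its sign, the difference is +2.9 kcal/mol before and +2.4 kcal/mol after the change, 0.5 kcal/mol apart.

For this class the count runs over 399 pairs, which draw on 336 reactions: 0.8 kcal/mol is the median size of a difference's change, 5.2 kcal/mol that of a reaction energy's shift; in eight pairs out of ten the change is 1.6 kcal/mol or less; for the 308 pairs that can be ranked at B3LYP-D3(BJ)/def2-SVP, the ranking at ωB97M-V/def2-TZVP is the same in 261, reversed in none and too close to call in 47; this pair was itself counted.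

If the pair is a new one of this class, the difference at B3LYP-D3(BJ)/def2-SVP is kept as the estimate at ωB97M-V/def2-TZVP, with 1.6 kcal/mol either way covering eight cases out of ten; of the 308 ranked pairs the ranking survives in 261; for a single reaction energy the median shift is 5.2 kcal/mol, two times the difference's 0.8 kcal/mol or more; the counts compare one setting with the other and give no verdict on either level.

The rule, applied to this pair, misses by 0.5 kcal/mol, within the 1.6 kcal/mol allowed; the ranking is the same both times: the acetoxy member lies lower at B3LYP-D3(BJ)/def2-SVP and at ωB97M-V/def2-TZVP.

How often such an estimate holds was counted on some computed cases of the class; for further cases it may hold less often.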